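`Fc1cccc(-c2cc[c:2]([N+:7]#[C-:5])cc2)c1`

The reacting atoms of this molecule can be read off directly. C2 belongs to a benzene ring, and the carbon para to it carries a second benzene ring, which bears a fluorine atom meta to the link between the two rings. On C2 sits N7, which has a formal positive charge and is joined by a triple bond to C5, an end carbon with a formal negative charge. The step is drawn as `Fc1cccc(-c2cc[c:2]([N+:7]#[C-:5])cc2)c1>>Fc1cccc(-c2cc[c:2]([C:5]#[N:7])cc2)c1`. As drawn, from left to right, this step is a rearrangement of an isocyanide to a nitrile. C2-C5 forms and C2-N7 breaks, so C2 exchanges one neighbour for the other. The triple bond between C5 and N7 appears on both sides, and the formal charges are absent on the right.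

How high is the saddle point between these two structures? From where is that height counted, how does it respond to the level of theory, and what does a surrounding continuum do to it? Energies are given in electronic energy at ωB97M-V/def2-TZVP//B3LYP-D3(BJ)/def2-SVP in the gas phase, unless something else is named, and a barrier is counted from the reactant at its lowest located minimum. On this convention the rearrangement faces a 37.2 kcal/mol barrier in electronic energy above the reactant at its lowest located minimum at ωB97M-V/def2-TZVP//B3LYP-D3(BJ)/def2-SVP in the gas phase.

A single molecule enters this step, and the path has a minimum of its own at the reactant end. Taken as the start, that minimum gives a 37.2 kcal/mol barrier in electronic energy above the minimum at the reactant end of the path at ωB97M-V/def2-TZVP//B3LYP-D3(BJ)/def2-SVP in the gas phase.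

The optimised structures can stay as they are while the energy is evaluated anew. With the saddle point and the minima on both sides kept as optimised at B3LYP-D3(BJ)/def2-SVP, the barrier in electronic energy above the reactant at its lowest located minimum in the gas phase comes to 42.0 kcal/mol at B3LYP-D3(BJ)/def2-SVP, 38.6 kcal/mol at B3LYP/6-31G(d), 38.9 kcal/mol at B3LYP-D3(BJ)/6-31G(d), 38.4 kcal/mol at ωB97X-D/6-311+G(d,p) and 37.2 kcal/mol at ωB97M-V/def2-TZVP. Three of these figures can also be stated as shifts. First, set against B3LYP-D3(BJ)/def2-SVP, B3LYP/6-31G(d)//B3LYP-D3(BJ)/def2-SVP lowers the barrier, counted from the reactant at its lowest located minimum, by 3.4 kcal/mol, both in electronic energy in the gas phase. Second, set against B3LYP-D3(BJ)/def2-SVP, B3LYP-D3(BJ)/6-31G(d)//B3LYP-D3(BJ)/def2-SVP lowers the barrier, counted from the reactant at its lowest located minimum, by 3.1 kcal/mol, both in electronic energy in the gas phase. Third, set against B3LYP-D3(BJ)/def2-SVP, ωB97X-D/6-311+G(d,p)//B3LYP-D3(BJ)/def2-SVP lowers the barrier, counted from the reactant at its lowest located minimum, by 3.7 kcal/mol, both in electronic energy in the gas phase.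

How far does a continuum around the molecule move the barrier? Going from the gas phase to a conductor-like polarizable continuum model of acetonitrile at B3LYP-D3(BJ)/def2-SVP, in electronic energy, moves the barrier, counted from the reactant at its lowest located minimum, by 0.2 kcal/mol, which counts as about the same. In the second model of that solvent, going from the gas phase to the SMD (solvation model based on density) continuum model of acetonitrile at B3LYP-D3(BJ)/def2-SVP, in electronic energy, moves the barrier, counted from the reactant at its lowest located minimum, by 0.6 kcal/mol, which counts as about the same. For the other solvent, going from the gas phase to a conductor-like polarizable continuum model of toluene at B3LYP-D3(BJ)/def2-SVP, in electronic energy, moves the barrier, counted from the reactant at its lowest located minimum, by 0.1 kcal/mol, which counts as about the same. Its second model completes the set: going from the gas phase to the SMD (solvation model based on density) continuum model of toluene at B3LYP-D3(BJ)/def2-SVP, in electronic energy, moves the barrier, counted from the reactant at its lowest located minimum, by 0.3 kcal/mol, which counts as about the same.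

Where does the step lead? The path ends at `N#Cc1ccc(-c2cccc(F)c2)cc1`, with a reaction energy of -19.8 kcal/mol in electronic energy between the minima at the two ends of the path at ωB97M-V/def2-TZVP//B3LYP-D3(BJ)/def2-SVP in the gas phase. Beside this figure stands a reaction energy of -19.3 kcal/mol in electronic energy between the minima at the two ends of the path at B3LYP-D3(BJ)/def2-SVP in the gas phase.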